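In `C[C:2](=[O:9])[N:7](C)[Si:5](C)(C)CC#N>>C/[C:2]([O:9][Si:5](C)(C)CC#N)=[N:7]\C`, Si5-O9 forms and Si5-N7 breaks. The molecule on the left, `C[C:2](=[O:9])[N:7](C)[Si:5](C)(C)CC#N`, is an amide: C2 carries a methyl group and a double bond to O9, and N7, bonded to C2, carries a methyl group and the silyl group. The molecule on the right, `C/[N:7]=[C:2](\C)[O:9][Si:5](C)(C)CC#N`, is a silyl imidate: C2 still carries its methyl group, O9 now links C2 to silicon, and N7 keeps its methyl group. The two molecules are isomers, and neither carries a formal charge. The step drawn here, read from left to right, is a 1,3-shift of a silyl group from nitrogen to oxygen.

The reacting atoms make a chain, N7, C2, O9, with C2 in the middle. Si5 stands on one end of that chain in the reactant and on the other end in the product. Read from N7 to O9, the chain has its double bond between C2 and O9 on the left and between N7 and C2 on the right. Four bonds change in all. Besides the two at silicon, N7-C2 rises to a double bond and C2-O9 drops to a single bond. Si5 has four neighbours on each side of the arrow: two methyl groups and a cyanomethyl group stay on it, and the fourth place passes from N7 to O9. The cyanomethyl group is bonded to Si5 through its methylene carbon, which separates the cyano group from silicon. The carbon-nitrogen triple bond of that cyano group is drawn the same on both sides. C2 has three neighbours on each side: its methyl group, N7 and O9. N7 goes from three neighbours, C2, Si5 and a methyl carbon, to two, C2 and that methyl carbon. O9 goes from one neighbour, C2, to two, C2 and Si5. The methyl groups on C2 and N7 stand next to the reacting atoms and stay where they are drawn, and no hydrogen moves. Where on the path from the amide to the imidate does the saddle point lie?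

How far a bond has come means the share that it has made of its change in Wiberg bond order between the path's two ends; energies are electronic, at B3LYP-D3(BJ)/def2-SVP, in the gas phase, counted from the minimum at the reactant end of the path. The barrier comes to 15.6 kcal/mol, the reaction energy to +5.9 kcal/mol. At the saddle point Si5-O9 measures 1.94 Å (bond order 0.45) and Si5-N7 measures 2.04 Å (bond order 0.46). There the two forming and breaking bonds have come 52% of their way on the mean; in its class, 120 steps computed alike, the median is 51% and eight of ten lie between 48% and 55%: this step lies inside that span. Halved at the median of their reaction energies, +4.6 kcal/mol, these steps show a median of 49% at the saddle points of the less uphill half and of 52% in the other half: 3 points apart, the less uphill half the less far along, but step by step the tie is weak (a correlation of +0.49 between reaction energy and progress; under +0.50): in this class the two halves do not part clearly; this step is of the more uphill half. Its class beside two others computed alike, in the order of their median reaction energies; each gives that median and the median of how far the bonds have come at the saddle points: 127 steps of the kind a 1,3-dipolar cycloaddition of an azomethine ylide to an alkyne: -67.6 kcal/mol, 21%; 84 steps of the kind a transfer of two hydrogens from formic acid to an imine, drawn as one step: -19.2 kcal/mol, 50%; this step's own class, 120 steps: +4.6 kcal/mol, 51%. A next step of this step's class has 4 points to allow for around the class's median: eight of ten or more of its steps keep within that.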